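`C/[N+:9]([O-:3])=[CH:8]/c1ccccc1F.c1coc([C:2]#[CH:1])n1`

The ring I watch has five atoms: C8, N9, O3, C2 and C1. I write the step down as drawn: `C/[N+:9]([O-:3])=[CH:8]/c1ccccc1F.c1coc([C:2]#[CH:1])n1>>C[N:9]1[O:3][C:2](c2ncco2)=[CH:1][C@@H:8]1c1ccccc1F`. The step drawn here, read from left to right, is a 1,3-dipolar cycloaddition of a nitrone to an alkyne.

Now the left side. I take the nitrone `C/[N+:9]([O-:3])=[CH:8]/c1ccccc1F` apart. N9 carries a methyl group and a formal positive charge. O3 is bonded to N9 and carries a formal negative charge. N9 and C8 share a double bond. C8 carries one hydrogen and the fluorophenyl ring, with its fluorine ortho to the link. Then the alkyne `c1coc([C:2]#[CH:1])n1`. C1 is its terminal carbon and carries one hydrogen. C2 is the inner carbon and carries the oxazole ring. C1 and C2 share a triple bond.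

Next the right side, `C[N:9]1[O:3][C:2](c2ncco2)=[CH:1][C@@H:8]1c1ccccc1F`. Here N9, O3, C2, C1 and C8 are closed into a ring of five atoms. N9 still carries its methyl group. C8 still carries the fluorophenyl ring, and it is a stereocentre as drawn. C2 still carries the oxazole ring. This molecule has no formal charges.

I count the changes. Two bonds form: C8-C1 and O3-C2. C8-N9 drops to a single bond. C1-C2 drops to a double bond. That is my list, and I hold to it. What stays open I will ask when I reach it.

I fix my terms now. Energies are given in electronic energy at B3LYP-D3(BJ)/def2-SVP in the gas phase and a barrier is counted from the complex of the two partners, unless something else is named. The charges are IAO charges and the bond orders are of Wiberg's kind, in the IAO basis.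

I begin at the reactant end of the path. The atoms to look at are C8 and C1, then O3 and C2. 2% of the way along the stretch of the path in which the bonds change, the electronic energy at B3LYP-D3(BJ)/def2-SVP in the gas phase lies 10.7 kcal/mol above the complex of the two partners; C8-C1 measures 2.61 Å (bond order 0.06), O3-C2 measures 2.54 Å (0.05).

Now the top of the climb. Where does the transition state lie? The transition state lies at 40% of the stretch of the path in which the bonds change. That saddle point carries a barrier of 20.4 kcal/mol above the complex of the two partners, in electronic energy at B3LYP-D3(BJ)/def2-SVP in the gas phase. Beside it stands a barrier of 21.8 kcal/mol above the complex of the two partners, in electronic energy at ωB97M-V/def2-TZVP//B3LYP-D3(BJ)/def2-SVP in the gas phase.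

Is this transition state early or late, going by C8-C1 and O3-C2? Early or late is judged here by the bond orders: on average the two forming bonds have come 34% of their way at the transition state (early under 40%, late over 60%), which makes it early; the place on the way, in per cent of the stretch, is a second measure. The path runs in one stage.

Do C8-C1 and O3-C2 change together or one after the other? Along the path O3-C2 lags behind C8-C1. Where on the stretch does each of them pass the middle of its change? C8-C1 has made half of its change by 46% of the stretch of the path in which the bonds change, and O3-C2 has made half of its change by 62% of that stretch.

I go on along the path. Again the atoms are C8 and C1, then O3 and C2. 76% of the way along the stretch of the path in which the bonds change, the electronic energy at B3LYP-D3(BJ)/def2-SVP in the gas phase lies 0.3 kcal/mol below the complex of the two partners; C8-C1 measures 1.63 Å (bond order 0.88), O3-C2 measures 1.79 Å (0.69). From the point at 76% of that stretch the energy has 34.3 kcal/mol yet to fall to the minimum at the product end of the path. The calculation gives a -34.6 kcal/mol reaction energy between the minima at the two ends of the path, in electronic energy at B3LYP-D3(BJ)/def2-SVP in the gas phase.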